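`CC(C)(C)C[C@@:6]1([Cl:2])[N:3]=[N:8]1`

What is actually on the reacting carbon? C6 carries a chlorine and a methylene group, and that methylene bears a tert-butyl group: `CC(C)(C)C[C@@:6]1([Cl:2])[N:3]=[N:8]1>>CC(C)(C)C[C:6][Cl:2].[N:3]#[N:8]`. C6 is also bonded to N3 and N8, and N3 is bonded to N8. The ring of the reactant has three atoms. On the right of the arrow, C6-N3 and C6-N8 are broken, N3 and N8 leave as dinitrogen, and C6 keeps only the chlorine and the methylene group. The step drawn here, read from left to right, is a loss of dinitrogen from a diazirine to a carbene.

That drawing leaves the energies open. How high is the saddle point on this path? If the barrier can be quoted in several kinds of energy, which number is meant, and how far apart do those numbers stand? The convention has to be fixed before any figure can be trusted. What follows is electronic energy at ωB97M-V/def2-TZVP on geometries from B3LYP-D3(BJ)/def2-SVP in the gas phase wherever nothing else is named, with each barrier counted from the reactant at its lowest located minimum.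

Start from the bare quantity: the calculation finds a barrier in electronic energy above the reactant at its lowest located minimum at ωB97M-V/def2-TZVP//B3LYP-D3(BJ)/def2-SVP in the gas phase that comes to 35.0 kcal/mol. What happens once zero-point energy is included? The step then has a barrier in electronic energy with zero-point energy above the reactant at its lowest located minimum at ωB97M-V/def2-TZVP//B3LYP-D3(BJ)/def2-SVP in the gas phase that comes to 32.6 kcal/mol. How large is that correction by itself? Going from electronic energy to electronic energy with zero-point energy at B3LYP-D3(BJ)/def2-SVP in the gas phase lowers the barrier, counted from the reactant at its lowest located minimum, by 2.4 kcal/mol.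

Enthalpy is the next kind to check, and here the path shows a barrier in enthalpy above the reactant at its lowest located minimum at ωB97M-V/def2-TZVP//B3LYP-D3(BJ)/def2-SVP in the gas phase that comes to 33.0 kcal/mol. The matching correction needs its own look: going from electronic energy to enthalpy at B3LYP-D3(BJ)/def2-SVP in the gas phase lowers the barrier, counted from the reactant at its lowest located minimum, by 2.0 kcal/mol.

What remains once free energy is taken? The calculation puts it at a barrier in free energy (harmonic, 1 atm) above the reactant at its lowest located minimum at ωB97M-V/def2-TZVP//B3LYP-D3(BJ)/def2-SVP in the gas phase that comes to 32.3 kcal/mol. Its correction is also on record: going from electronic energy to free energy (harmonic, 1 atm) at B3LYP-D3(BJ)/def2-SVP in the gas phase lowers the barrier, counted from the reactant at its lowest located minimum, by 2.7 kcal/mol. Does the treatment of the low modes matter? With them handled after Grimme, the step has a barrier in free energy (low modes after Grimme, 1 atm) above the reactant at its lowest located minimum at ωB97M-V/def2-TZVP//B3LYP-D3(BJ)/def2-SVP in the gas phase that comes to 32.2 kcal/mol.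

One choice is still unexamined. The standard state names the reference concentration of dissolved species, or the reference pressure of a gas, at which a free energy is quoted. What does the concentration standard give? The harmonic treatment yields a barrier in free energy (harmonic, 1 M) above the reactant at its lowest located minimum at ωB97M-V/def2-TZVP//B3LYP-D3(BJ)/def2-SVP in the gas phase that comes to 32.3 kcal/mol. The Grimme treatment yields a barrier in free energy (low modes after Grimme, 1 M) above the reactant at its lowest located minimum at ωB97M-V/def2-TZVP//B3LYP-D3(BJ)/def2-SVP in the gas phase that comes to 32.2 kcal/mol.

Where does the step lead? The path has an 11.3 kcal/mol reaction energy in electronic energy between the minima at the two ends of the path at B3LYP-D3(BJ)/def2-SVP in the gas phase. The step has a 5.3 kcal/mol reaction energy in electronic energy between the minima at the two ends of the path at ωB97M-V/def2-TZVP//B3LYP-D3(BJ)/def2-SVP in the gas phase.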